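In `C=[C:1](C)[N:9](N)[C:3](O)=[O:7]>>C=[C:1](C)[O:7]/[C:3](O)=[N:9]/N`, which ring of atoms carries the bond changes, how far is the barrier of such a step corrected, and what margin do I keep on a further one?

Four reacting atoms make up the ring at the saddle point in which the bonds change: C1, N9, C3 and O7, in that order round the ring. The steps classed with this one are steps that start from one molecule, taken from two public data sets and computed anew; they share one pattern of bonds with it: a carbon-oxygen bond forms, a carbon-nitrogen bond breaks, a carbon-nitrogen single bond becomes a double bond and a carbon-oxygen double bond becomes a single bond. In the steps of one class the same bonds change and the same ones share an atom; the members have at most 10 non-hydrogen atoms.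

The reactant is an open-chain molecule built around N9. That nitrogen bears no hydrogen and is bonded to three partners: an amino group, the alkenyl carbon C1 and the carbonyl carbon C3. C1 is double-bonded to a methylene end and also bears a methyl group. C3 bears a hydroxyl group and is double-bonded to O7, and O7 has no other partner. In the step, C1-O7 forms and N9-C1 breaks, while N9-C3 rises to a double bond and C3-O7 drops to a single bond. The product is new by its C1-O7 bond and its N9-C3 double bond: C1 now bears O7 in place of N9, O7 links C1 to C3, and C3 bears the hydroxyl group, O7 and the double bond to N9, whose other partner is the amino group.

In this class one molecule passes through the saddle point; its barriers here are measured from the minimum at the reactant end of the path, at B3LYP-D3(BJ)/def2-SVP, gas phase, on that level's own geometries and harmonic frequencies. The zero-point energy is the vibrational energy left at absolute zero; the saddle point's share less the starting point's is added to the electronic barrier. -3.2 kcal/mol: that is the correction of this step, whose barrier is 71.5 kcal/mol in electronic energy and 68.3 kcal/mol with zero-point energy. Among 111 steps of this class the correction runs from -2.8 kcal/mol to -1.6 kcal/mol in four cases of five, with -2.5 kcal/mol as its median; the step told here lies under that range. To estimate a further step of this class, take 2.5 kcal/mol off its electronic barrier and expect to be within 0.9 kcal/mol, as for at least four in five counted steps. Checked on this step itself: 69.0 kcal/mol from the rule, 68.3 kcal/mol from the calculation, a distance of 0.7 kcal/mol, inside the margin; the margin is the greater distance from the median to an end of the range, so a step past the end nearer the median may still fall inside it.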